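Question: for the loss of dihydrogen from `C/C(N)=C1\NC1C` to give `[H]/N=C(\C)C1=C(C)N1` and `[H][H]`, what does a reader of the structures alone foresee for the barrier and the transition state, and what does the calculation give?

The forecaster thought at once of a cyclic shift of six electrons that removes two hydrogen atoms in a single event. It reasoned that two strong bonds to hydrogen would have to be given up while the new bond between the two hydrogen atoms would be only partly made at the top, so the cost should be high. The forecaster argued that the product should be a poor place to arrive at, since a double bond would be forced into the three-membered ring next to a nitrogen bearing its lone pair. It reasoned also that the conjugation of the amino group with the alkene would be sacrificed. From this the forecaster concluded that the transition state should lie late and high. It expected the two hydrogen atoms to stand already close to their final separation, and it expected the bond from nitrogen to hydrogen to be stretched clearly beyond its normal length.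

Now the structures themselves. The labelled reaction is `C/[C:7](=[C:9]1\N[CH:8]1C)[NH2:4]>>[H]/[N:4]=[C:7](\C)[C:9]1=[C:8](C)N1.[H][H]`. The three-membered ring consists of C8, C9 and a nitrogen. C8 carries a methyl group and H8. C9 is joined by a double bond to C7 outside the ring, and C7 carries a methyl group and the amino nitrogen N4, which holds H4. As drawn, C8-H8 breaks, N4-H4 breaks and H8-H4 forms. In the same step C8-C9 rises to a double bond, C9-C7 drops to a single bond and C7-N4 rises to a double bond. The six reacting atoms H8, C8, C9, C7, N4 and H4 close a ring at the transition state.

How do the bonds to hydrogen start out? The calculation gives C8-H8 measuring 1.10 Å at the reactant end of the path and N4-H4 measuring 1.02 Å. At the saddle point it gives 0.94 Å for H8-H4 and 1.77 Å for C8-H8 and 1.47 Å for N4-H4 at the transition state. The free molecule at the end has H8-H4 measuring 0.77 Å at the product end of the path. The saddle point carries a single imaginary frequency of 1119i cm-1. On the course of the event, along the path the bonds change in one stage.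

How far has each bond gone? A convention is needed for that: by bond order is meant the Wiberg bond order in the IAO basis, by charge the IAO charge. The calculation gives a bond order of 0.57 for H8-H4 at the transition state, a bond order of 0.26 for C8-H8 and a bond order of 0.35 for N4-H4. For the carbon and nitrogen frame it gives a bond order of 1.46 for C8-C9, a bond order of 1.31 for C9-C7 and a bond order of 1.51 for C7-N4. As an overall figure, the three forming and breaking bonds have made 64% of their change in bond order on average.

What happens to the charge on the two departing hydrogen atoms? The calculation starts with H8 with a charge of 0.12 e at the reactant end of the path and H4 with a charge of 0.24 e. At the top it has H8 with a charge of -0.11 e at the transition state and H4 with a charge of 0.10 e.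

How high is the climb? The convention comes before the figure: unless something else is named, an energy here is an electronic energy at B3LYP-D3(BJ)/def2-SVP in the gas phase, and a barrier is counted from the minimum at the reactant end of the path. The calculation gives an 82.2 kcal/mol barrier in electronic energy above the minimum at the reactant end of the path at B3LYP-D3(BJ)/def2-SVP in the gas phase. Across the whole step it gives a reaction energy of 55.5 kcal/mol in electronic energy between the minima at the two ends of the path at B3LYP-D3(BJ)/def2-SVP in the gas phase. With the other two functionals included, on this one geometry the barrier in electronic energy above the minimum at the reactant end of the path in the gas phase comes to 90.0 kcal/mol at M06-2X/def2-TZVP, 88.8 kcal/mol at ωB97M-V/def2-TZVP and 82.2 kcal/mol at B3LYP-D3(BJ)/def2-SVP.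

The verdicts, item by item. On the barrier: the blind forecast of 58.0 kcal/mol for the barrier in electronic energy above the minimum at the reactant end of the path at B3LYP-D3(BJ)/def2-SVP in the gas phase came out 24.2 kcal/mol too low. On the position of the transition state: the blind forecast that the transition state would be late holds: the transition state is late. On the distance between the two hydrogen atoms: the blind forecast of 1.02 Å for H8-H4 at the transition state came out 0.08 Å too long, which counts as a hit. On the bond from nitrogen to hydrogen: the forecast of 1.36 Å for N4-H4 came out 0.11 Å too short, which counts as a hit.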